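`C[c:5]1[n:9][n:1](-c2c(F)c(F)c(F)c(F)c2F)[c:8](=O)[o:2]1`

Groups at the reacting atoms, as drawn: a methyl group sits on C5, a pentafluorophenyl ring sits on N1, and an exocyclic oxo oxygen sits on C8. The whole step: `C[c:5]1[n:9][n:1](-c2c(F)c(F)c(F)c(F)c2F)[c:8](=O)[o:2]1>>C[C:5]#[N+:9][N-:1]c1c(F)c(F)c(F)c(F)c1F.O=[C:8]=[O:2]`. The step drawn here, read from left to right, is a loss of carbon dioxide from a 1,3,4-oxadiazol-2(3H)-one to a nitrile imine.

The reactant, `C[c:5]1[n:9][n:1](-c2c(F)c(F)c(F)c(F)c2F)[c:8](=O)[o:2]1`, is a single five-membered heterocycle carrying two substituents and the oxo oxygen. Going round the ring: C5 to N9, N9 to N1, N1 to C8, C8 to O2, and O2 back to C5. The two nitrogens are neighbours, and the two ring carbons are separated on one side by O2 and on the other by both nitrogens. N9 bears no substituent. N1 is bonded to N9, to C8 and to the aryl ring. That aryl ring has a fluorine on each of its five remaining carbons. C8 is the carbonyl carbon, flanked by N1 and O2. C5 is bonded to its methyl carbon, to N9 and to O2. The reactant as drawn carries no formal charges.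

Two ring bonds break: C5-O2 and N1-C8. The fragment that leaves holds C8, O2 and the oxo oxygen. It is `O=[C:8]=[O:2]`, and in it C8-O2 rises to a double bond. The ring is gone from the other product, `C[C:5]#[N+:9][N-:1]c1c(F)c(F)c(F)c(F)c1F`, an open chain in which C5-N9 rises to a triple bond. N9 now bears a formal positive charge, and N1, with the aryl ring still on it, bears a formal negative charge.

Both barriers are electronic energies in the gas phase, counted from the reactant at its lowest located minimum, on geometries from B3LYP-D3(BJ)/def2-SVP. At M06-2X/def2-TZVP this step's barrier is 55.5 kcal/mol, at ωB97M-V/def2-TZVP 56.4 kcal/mol: a move by +0.9 kcal/mol. Its class, 35 steps computed alike, has a median of +0.7 kcal/mol for that change, with eight of ten from +0.5 kcal/mol to +1.4 kcal/mol: this step lies inside that span. In eight of ten or more of these steps the class's median, added to the barrier at M06-2X/def2-TZVP, gave the barrier at ωB97M-V/def2-TZVP to within 0.7 kcal/mol: on a next step of the class computed alike allow for that much. For this step the sum is 56.2 kcal/mol and the barrier at ωB97M-V/def2-TZVP 56.4 kcal/mol: 0.2 kcal/mol apart, within the allowance.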